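The reacting atoms stand labelled in `O=c1o[cH:9][cH:1][cH:8][cH:3]1.Cc1ccc([CH:6]=[CH2:4])cc1>>Cc1ccc([C@H:6]2[C@@H:3]3C(=O)O[C@@H:9]([CH:1]=[CH:8]3)[CH2:4]2)cc1`. As drawn, from left to right, this step is a Diels-Alder reaction of a 2-pyrone with an alkene. In the pyrone `O=c1o[cH:9][cH:1][cH:8][cH:3]1`, a ring of six atoms, C3 carries one hydrogen and is bonded to the carbonyl carbon of the lactone group, while C9 carries one hydrogen and is bonded to the ring oxygen. C1 and C8 lie between these two atoms, each with one hydrogen; C8 is bonded to C3, and C1 to C9. Written with localised bonds, the ring holds double bonds at C3-C8 and C1-C9, with C8-C1 single. In the alkene `Cc1ccc([CH:6]=[CH2:4])cc1`, C6 carries one hydrogen and a para-tolyl group, and C4 is the methylene end with two hydrogens. The methyl group stands on the benzene ring opposite the point where C6 is attached, and it is bonded to no reacting atom. Two bonds form between the molecules. C3-C6 forms between the carbon beside the carbonyl and the aryl-bearing carbon of the alkene, and C9-C4 forms between the oxygen-bearing ring carbon and the methylene end. C3-C8 drops to a single bond, C1-C9 drops to a single bond, and C6-C4 drops to a single bond, while C8-C1 rises to a double bond. The lactone link from C3 through the carbonyl carbon and the ring oxygen to C9 keeps its bonds as drawn. The product `Cc1ccc([C@@H:6]2[CH2:4][C@@H:9]3[CH:1]=[CH:8][C@H:3]2C(=O)O3)cc1` holds a new six-membered carbocycle of C3, C6, C4, C9, C1 and C8, spanned by that lactone link. C3 now bears C6 beside the carbonyl carbon, C9 bears C4 beside the ring oxygen, and C4 is a methylene group between C6 and C9. Electronic energies in the gas phase, barriers from the separated molecules; both levels on geometries from B3LYP-D3(BJ)/def2-SVP. At B3LYP/def2-SVP this step's barrier is 24.3 kcal/mol, at B3LYP-D3(BJ)/def2-SVP 13.3 kcal/mol: a move by -11.0 kcal/mol. The class's own record, 31 steps computed alike: a median move of -12.5 kcal/mol, eight of ten from -13.8 kcal/mol to -11.2 kcal/mol: this step lies over the upper end of that span. For a next step of this class computed alike: add the class's median to the barrier at B3LYP/def2-SVP and allow for 1.3 kcal/mol: so near the sum came to the barrier at B3LYP-D3(BJ)/def2-SVP in eight of ten or more of these steps. For this step the sum is 11.8 kcal/mol and the barrier at B3LYP-D3(BJ)/def2-SVP 13.3 kcal/mol: 1.5 kcal/mol apart, outside the allowance.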